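In `O=[c:2]1[o:1][c:7](-c2ccccc2)[n:8][n:4]1-c1ccco1` a phenyl ring sits on C7, and a furan ring sits on N4, attached through the furan carbon next to the furan oxygen. C2 is a carbonyl carbon, with its carbonyl oxygen outside the central ring. The reaction as drawn is `O=[c:2]1[o:1][c:7](-c2ccccc2)[n:8][n:4]1-c1ccco1>>O=[C:2]=[O:1].c1ccc([C:7]#[N+:8][N-:4]c2ccco2)cc1`.

As drawn, from left to right, this step is a loss of carbon dioxide from a 1,3,4-oxadiazol-2(3H)-one to a nitrile imine.

The central ring of the left-hand molecule has five members: two carbons, two nitrogens side by side and one oxygen. This molecule carries no formal charges. One molecule on the left stands against two on the right, and the central ring is gone on the product side. Two ring bonds break: C7-O1 and N4-C2. No pair of atoms that is unbonded on the left is newly joined on the right. O1 is the ring oxygen, and with C7-O1 broken, C2 is its one remaining partner. C2-O1, a single bond on the left, rises to a double bond in `O=[C:2]=[O:1]`, where C2 is doubly bonded to each of its two oxygens. The other product, `c1ccc([C:7]#[N+:8][N-:4]c2ccco2)cc1`, is an open chain of C7, N8 and N4, with the phenyl ring at the C7 end and the furan ring at the N4 end. C7-N8, drawn as a double bond in the ring, is a triple bond in this product. N8 carries a formal positive charge here, and N4 carries a formal negative charge.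

Energies, geometries and harmonic frequencies alike come from B3LYP-D3(BJ)/def2-SVP, gas phase; for both reaction energies the reactant side's energy is taken off the product side's: a difference between the separate, relaxed molecules of the two sides; the class is one in which one molecule becomes two; 298.15 K, every species an ideal gas at 1 atm.

The electronic reaction energy of this step, 39.2 kcal/mol, becomes 23.1 kcal/mol in free energy: the correction amounts to -16.1 kcal/mol.

-13.6 kcal/mol is the entropy term by itself: splitting one molecule into two trades vibration for translation and rotation; zero-point energy and thermal enthalpy make up the other -2.5 kcal/mol of the correction.

Over all 8,144 computed steps in which one molecule becomes two, whatever their class, none larger than 24 non-hydrogen atoms, the median correction is -15.1 kcal/mol, four in five from -17.1 kcal/mol to -13.3 kcal/mol; so a step of no known class is estimated by its electronic reaction energy less 15.1 kcal/mol, with 2.0 kcal/mol as the margin. That margin comes from the steps counted, most of which lose a small molecule, and does not hold for every class: many steps that split a molecule take off about 18 kcal/mol.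

For the 111 steps counted in this class alone the correction has a median of -16.4 kcal/mol and spans -16.9 kcal/mol to -15.7 kcal/mol in four cases of five; this step's own correction lies inside that range.

The reaction energy in free energy of a further step of this class is estimated by its electronic reaction energy less 16.4 kcal/mol, the margin being 0.7 kcal/mol (how far that range reaches from its median); a margin here is on the correction alone, not on the reaction energy's own accuracy.

For this step the count of molecules alone leads to 24.1 kcal/mol, the calculation to 23.1 kcal/mol: a gap of 1.0 kcal/mol, inside the count's margin of 2.0 kcal/mol.

By the class's median, 39.2 kcal/mol less 16.4 kcal/mol, the estimate for this step is 22.8 kcal/mol: a gap of 0.3 kcal/mol to the computed 23.1 kcal/mol, inside the class's margin of 0.7 kcal/mol; here the class's rule comes nearer.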